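`CO[C@H:5]1[CH:1]=[C:6](C[Si](C)(C)C)[C:8]1=O`

The bond that has to break is C8-C5, and C8-C6, C1-C5 and C6-C1 have to change their order, as this reaction draws them: `CO[C@H:5]1[CH:1]=[C:6](C[Si](C)(C)C)[C:8]1=O>>CO/[CH:5]=[CH:1]\[C:6](C[Si](C)(C)C)=[C:8]=O`. As drawn, from left to right, this step is an electrocyclic ring opening of a cyclobutenone to a vinylketene.

The reactant has a ring of four carbon atoms, in the sequence C5, C1, C6, C8. C8 is a ketone carbon, with its oxygen outside the ring, and it is bonded to both C5 and C6. C1 and C6 share the ring's double bond. C5 is the one saturated carbon of the ring and the stereocentre of the molecule: it carries a hydrogen and a methoxy group. C1 carries a hydrogen. C6 carries a trimethylsilylmethyl group, in which a methylene joins C6 to a silicon atom bearing three methyl groups. The carbonyl carbon C8 therefore has the substituted alkene carbon C6 on one side and the methoxy-bearing carbon C5 on the other.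

C8-C5 breaks, and the ring is gone. C1-C5 rises to a double bond, C6-C1 drops to a single bond, and C8-C6 rises to a double bond. No bond forms between atoms that were unconnected in the reactant, and the methoxy group, the trimethylsilylmethyl group and the carbonyl oxygen stay on the carbons that held them. The product is an open chain that ends in a ketene unit: C8 now bears the oxygen and C6, each through a double bond. C5 is now an alkene carbon with its hydrogen and methoxy group, and the methoxy group stands cis to C6 across the C1-C5 double bond.

The geometries come from B3LYP-D3(BJ)/def2-SVP; the barriers, electronic energies in the gas phase, count from the reactant at its lowest located minimum. Between B3LYP/def2-SVP and B3LYP-D3(BJ)/def2-SVP this step's barrier moves by -1.5 kcal/mol: from 36.4 kcal/mol to 34.9 kcal/mol. For that change the class's median is -0.5 kcal/mol over 578 steps computed alike; eight of ten lie between -1.3 kcal/mol and +0.1 kcal/mol; this step lies under the lower end of that span. A small median move, -0.5 kcal/mol: on a next step of this class computed alike allow for 0.8 kcal/mol around the barrier at B3LYP/def2-SVP with the median added: so near the sum came to the barrier at B3LYP-D3(BJ)/def2-SVP in eight of ten or more of these steps. On this step itself 36.4 kcal/mol with the median added gives 35.9 kcal/mol, 1.0 kcal/mol from the 34.9 kcal/mol at B3LYP-D3(BJ)/def2-SVP: outside that allowance.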